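`Fc1c(F)c(F)c([S@@:4]([CH2:9][CH:3]=[CH2:2])=[O:1])c(F)c1F>>Fc1c(F)c(F)c([S:4][O:1][CH2:2][CH:3]=[CH2:9])c(F)c1F`

`COC(=O)c1ccc([S@:4]([CH2:9][CH:3]=[CH2:2])=[O:1])cc1>>COC(=O)c1ccc([S:4][O:1][CH2:2][CH:3]=[CH2:9])cc1`

One class holds both reactions shown: taken from left to right as drawn, either one is a [2,3]-sigmatropic rearrangement of an allylic sulfoxide or selenoxide (the Mislow-Evans type).

Single change between the two structures: the group on S4, pentafluorophenyl in the pentafluorophenyl member and 4-(methoxycarbonyl)phenyl in the 4-(methoxycarbonyl)phenyl member. Left-hand side of each member: a sulfoxide, with S4 doubly bonded to O1 and singly bonded to the aryl group and to C9. C9 is the methylene end of an allyl chain, joined to C3, and C3 is doubly bonded to the terminal C2. Right-hand side of each: an open chain running from the aryl group through S4 and O1 to C2, then C3, with C9 now the terminal carbon. In both members, C2-O1 forms and C9-S4 breaks. S4-O1 drops to a single bond, C2-C3 drops to a single bond, and C3-C9 rises to a double bond. Now the group itself. It sits on an atom whose bonds change: its ring carbon is bonded directly to S4 on both sides. In the pentafluorophenyl member, five fluorine atoms fill the remaining ring positions, two of them on the carbons next to the one bonded to S4. In the 4-(methoxycarbonyl)phenyl member, the methyl ester group stands at the ring position opposite that carbon, further off from S4, with hydrogens on the other four positions.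

The four reaction energies are electronic energies, computed for the gas phase; lower means further towards the negative; at 1.0 kcal/mol or less apart, two reaction energies are too close to call; right-hand side less left-hand side, taken between the reactant and the product, each at its lowest located minimum: that is either member's reaction energy; reactants and products keep the structures optimised at B3LYP-D3(BJ)/def2-SVP, at whichever level their energy is computed. At B3LYP-D3(BJ)/def2-SVP the reaction energy of the pentafluorophenyl member is -13.8 kcal/mol and that of the 4-(methoxycarbonyl)phenyl member -10.7 kcal/mol; the two differ by 3.1 kcal/mol, with the pentafluorophenyl member the lower. The pentafluorophenyl member's reaction energy at ωB97M-V/def2-TZVP amounts to -4.1 kcal/mol, the 4-(methoxycarbonyl)phenyl member's to 0.0 kcal/mol: the pentafluorophenyl member is lower in reaction energy by 4.1 kcal/mol. On paper, the 4-(methoxycarbonyl)phenyl member's reaction forwards and the pentafluorophenyl member's backwards add up to an exchange, whose energy is the 4-(methoxycarbonyl)phenyl member's reaction energy less the pentafluorophenyl member's. The shifts from B3LYP-D3(BJ)/def2-SVP to ωB97M-V/def2-TZVP are +9.7 kcal/mol (the pentafluorophenyl member) and +10.7 kcal/mol (the 4-(methoxycarbonyl)phenyl member); with its sign, the difference is +3.1 kcal/mol before and +4.1 kcal/mol after the change, 1.0 kcal/mol apart. For 155 counted pairs from 130 reactions of the class, by size, reaction energies shift by 9.6 kcal/mol in the median and differences change by 0.8 kcal/mol; eight in ten differences change by no more than 1.3 kcal/mol; of 103 pairs with a lower member at B3LYP-D3(BJ)/def2-SVP, that member is still the lower at ωB97M-V/def2-TZVP in 79, the other one in 1, and the call is too close in 23; the pairs counted for the class include this pair. In the case of one more pair from this class, the difference at B3LYP-D3(BJ)/def2-SVP is kept as the estimate at ωB97M-V/def2-TZVP, with 1.3 kcal/mol either way covering eight cases out of ten; in 79 of the 103 ranked pairs the lower member stays the same; one reaction energy alone shifts by 9.6 kcal/mol in the median, at least double the 0.8 kcal/mol of a difference; the 1.3 kcal/mol reflects how the differences scatter, not how accurate either level is. Carried over unchanged, this pair's difference would be off by 1.0 kcal/mol, within the 1.3 kcal/mol allowed; at B3LYP-D3(BJ)/def2-SVP as at ωB97M-V/def2-TZVP, the lower reaction energy belongs to the pentafluorophenyl member.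

How often such an estimate holds was counted on some computed cases of the class; for further cases it may hold less often.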